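Which bonds have to be made and broken when these two molecules combine as drawn here: `[CH:5]#[N+:7][S-:1].C1C[C:2](=[O:8])C1>>C1C[C:2]2(C1)[CH:5]=[N:7][S:1][O:8]2`?

As drawn, from left to right, this step is a 1,3-dipolar cycloaddition of a nitrile sulfide to a carbonyl group. This way round is one of two ways in which these two partners could add; calculation alone does not settle which way such partners take in an experiment.

Two bonds have to be made, C5-C2 and S1-O8, and none has to be broken outright: C5-N7 drops from a triple to a double bond, and C2-O8 drops to a single bond. In the nitrile sulfide, C5 carries one hydrogen, N7 the formal positive charge and S1 the formal negative charge. The other partner is cyclobutanone, where the carbonyl carbon C2 stands in a four-membered ring between two methylene groups and bears O8. The product carries no formal charges. Its five-membered ring runs C2, C5, N7, S1, O8, and C2 is shared with the four-membered ring.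

Barriers are heights above the separated molecules; the level is B3LYP-D3(BJ)/def2-SVP throughout, and the kind of energy is electronic; a solvent model enters by single points alone, on the geometries optimised in the gas phase. This step's barrier stands at 15.9 kcal/mol in the gas phase and at 19.0 kcal/mol in a conductor-like polarizable continuum model of acetonitrile: a change of +3.1 kcal/mol. With 49 steps of this class counted, eight of ten shifts lie from +2.1 kcal/mol to +5.4 kcal/mol, around a median of +3.8 kcal/mol; this step does not belong to those counted and lies within that span; this step carries the note above, and most steps with such a note were left out of such counts. Should a further step of the class come up, the estimate of the barrier in the conductor-like model of acetonitrile is the value in the gas phase plus 3.8 kcal/mol, plus or minus 1.7 kcal/mol, the span's greatest distance from the median; the margin tells how well the one medium's barrier can stand in for the other's, nothing on the continuum model's accuracy. On the present step 15.9 kcal/mol plus 3.8 kcal/mol comes out at 19.7 kcal/mol; in the conductor-like model of acetonitrile the calculation finds 19.0 kcal/mol, so that 0.7 kcal/mol lies between the two, inside the margin; with nothing added the gap would be 3.1 kcal/mol.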